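The forecaster had the drawing and the list of bonds that change, and that was all: no energy, no length, no charge from the calculation. The drawing is what any of us would have on the bench notebook page: `[O:9]1[CH2:2][CH2:3][C@@H:5]2[CH2:6][C@H:4]12>>[O:9]=[CH:4][CH:5]=[CH2:6].[CH2:2]=[CH2:3]`. Read the left side atom by atom. O9 is joined to C2 and C4, and the five-membered ring holds O9, C2, C3, C5 and C4. The three-membered ring holds C4, C5 and C6, and the two rings share the bond between C4 and C5. Now read the right side. C2 and C3 leave as ethylene, while the other four heavy atoms stay in one chain as an unsaturated aldehyde. To get there, C5-C3, C6-C4 and C2-O9 break. O9-C4, C6-C5 and C3-C2 each rise to a double bond. The bond shared by the two rings stays in place, and it ends up as the link between the carbonyl and the alkene.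

The forecaster reasoned that three sigma bonds would have to weaken at once before the new pi bonds could pay anything back. That should make the step thermally demanding. The oxygen lone pairs should still help the carbonyl growing at C4 as C6-C4 lengthens, and the forecaster judged that the barrier would stay short of the extreme values of an all-carbon case. C6-C4 was thought to be bent and weak already. The forecaster expected oxygen to assist its cleavage, and that bond should be the most advanced of the three. The forecaster judged C5-C3 an ordinary ring bond, and it should trail slightly. The carbon-oxygen bond would also be partly broken. The forecaster concluded that all three bonds would be substantially but not completely broken. The new pi bonds would be only partly formed, and the transition state should sit central along the path.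

Now for the calculation, beginning with the cost of the step. Unless something else is named, an energy here is an electronic energy at B3LYP-D3(BJ)/def2-SVP in the gas phase, and a barrier is counted from the minimum at the reactant end of the path. The climb from the bicyclic ether comes out as a 62.8 kcal/mol barrier in electronic energy above the minimum at the reactant end of the path at B3LYP-D3(BJ)/def2-SVP in the gas phase. The blind forecast of 45.0 kcal/mol for the barrier in electronic energy above the minimum at the reactant end of the path at B3LYP-D3(BJ)/def2-SVP in the gas phase came out 17.8 kcal/mol too low. For the whole step the calculation has a reaction energy in electronic energy between the minima at the two ends of the path at B3LYP-D3(BJ)/def2-SVP in the gas phase that comes to 14.4 kcal/mol.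

Then the geometry, one breaking bond at a time. Take the ring bond on the ethylene side. The optimised structures have a C5-C3 distance of 1.52 Å at the reactant end of the path and a C5-C3 distance of 1.78 Å at the transition state. The forecast of 2.10 Å for C5-C3 came out 0.32 Å too long. The cyclopropane bond comes next, with a C6-C4 distance of 1.51 Å at the reactant end of the path and a C6-C4 distance of 2.20 Å at the transition state. The forecast of 2.20 Å for C6-C4 came out exactly right, which counts as a hit. The carbon-oxygen bond shows a C2-O9 distance of 1.42 Å at the reactant end of the path and a C2-O9 distance of 2.07 Å at the transition state.

The motion across the top tells which atoms are moving. The saddle point carries a single imaginary frequency of 550i cm-1. Of the stretching of the three breaking bonds in the imaginary mode, C5-C3 makes up 50%. In the same motion, of the stretching of the three breaking bonds in the imaginary mode, C6-C4 makes up 11%, and of the stretching of the three breaking bonds in the imaginary mode, C2-O9 makes up 39%.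

Lengths are only one way to look at these bonds, so on to electrons. Here by bond order is meant the Wiberg bond order in the IAO basis, by charge the IAO charge. At the atoms of the cyclopropane bond, the calculation has 0.08 e on C4 at the reactant end of the path and 0.19 e on C4 at the transition state. Its partner atom shows -0.30 e on C6 at the reactant end of the path and -0.38 e on C6 at the transition state. At the atoms of the carbon-oxygen bond, the values are -0.04 e on C2 at the reactant end of the path and -0.16 e on C2 at the transition state. The oxygen itself has -0.38 e on O9 at the reactant end of the path and -0.36 e on O9 at the transition state.

The breaking bonds carry a C5-C3 bond order of 0.65, a C6-C4 bond order of 0.30 and a C2-O9 bond order of 0.36. The three bonds that end up double show a C6-C5 bond order of 1.29, an O9-C4 bond order of 1.61 and a C3-C2 bond order of 1.32. Set against their starting values, C5-C3 has made 35% of its change in bond order. For the cyclopropane bond, C6-C4 has made 71% of its change in bond order. For the carbon-oxygen bond, C2-O9 has made 63% of its change in bond order. The path runs in one stage, and at the transition state, C5-C3 is less advanced than C6-C4. On average the three breaking bonds stand at 56% of their change in bond order at the transition state. Where along the path does the top sit? The blind forecast that the transition state would be central holds: the saddle point is central. On the same geometries the more reliable ωB97M-V/def2-TZVP gives this step a barrier of 73.0 kcal/mol.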